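A: Take this step: `C[CH2:5][C@H:4](C(F)(F)F)[O:1][CH:8]=[O:6]>>C/[CH:5]=[CH:4]/C(F)(F)F.[O:1]=[CH:8][OH:6]`. C4 carries the trifluoromethyl group, a hydrogen and the ester oxygen O1. Its neighbour C5 carries a methyl group and the hydrogen H5. O1 is bonded to C8, and C8 bears a hydrogen and the doubly bonded oxygen O6.

B: What changes, reading only the two sides?

A: The C4-O1 bond breaks and the H5-C5 bond breaks. The H5-O6 bond forms, so O6 takes the hydrogen from C5. C5-C4 rises to a double bond, O1-C8 rises to a double bond, and C8-O6 drops to a single bond. The two products are `C/C=C/C(F)(F)F` and `O=CO`.

B: And the atoms involved?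

A: H5, C5, C4, O1, C8 and O6 are the reacting atoms, and at the transition state they form a ring of six atoms.

A: As drawn, from left to right, this step is an ester pyrolysis (syn elimination of an acid from a carboxylic or carbonic ester).

B: Then the open questions. How high is the saddle point of this ring? And when somebody quotes "the barrier", is that one number, or does it hang on the level behind it?

A: First, what the number is counted from. Barriers are counted from the reactant at its lowest located minimum; unless something else is named they are given in electronic energy, in the gas phase, at ωB97M-V/def2-TZVP//B3LYP-D3(BJ)/def2-SVP. For this saddle point the calculation finds a barrier in electronic energy above the reactant at its lowest located minimum at ωB97M-V/def2-TZVP//B3LYP-D3(BJ)/def2-SVP in the gas phase that comes to 56.2 kcal/mol.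

B: Same geometries, other levels?

A: The barrier in electronic energy above the reactant at its lowest located minimum in the gas phase, always with the saddle point and the minima on both sides as optimised at B3LYP-D3(BJ)/def2-SVP, comes to 51.8 kcal/mol at B3LYP-D3(BJ)/def2-SVP, 54.0 kcal/mol at B3LYP-D3(BJ)/6-31G(d), 51.0 kcal/mol at B3LYP-D3(BJ)/def2-TZVP, 56.1 kcal/mol at ωB97X-D/def2-TZVP and 56.2 kcal/mol at ωB97M-V/def2-TZVP.

B: Now each one against the level that supplied the geometries, one change at a time.

A: Within the same functional, in electronic energy in the gas phase, the change from B3LYP-D3(BJ)/def2-SVP to B3LYP-D3(BJ)/6-31G(d)//B3LYP-D3(BJ)/def2-SVP raises the barrier, counted from the reactant at its lowest located minimum, by 2.2 kcal/mol. Still within it, in electronic energy in the gas phase, the change from B3LYP-D3(BJ)/def2-SVP to B3LYP-D3(BJ)/def2-TZVP//B3LYP-D3(BJ)/def2-SVP moves the barrier, counted from the reactant at its lowest located minimum, by 0.8 kcal/mol, which counts as about the same. Moving to another functional, in electronic energy in the gas phase, the change from B3LYP-D3(BJ)/def2-SVP to ωB97X-D/def2-TZVP//B3LYP-D3(BJ)/def2-SVP raises the barrier, counted from the reactant at its lowest located minimum, by 4.3 kcal/mol.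

B: Where does the step lead, then?

A: The step shows a reaction energy in electronic energy between the minima at the two ends of the path at B3LYP-D3(BJ)/def2-SVP in the gas phase that comes to 8.8 kcal/mol. It also shows a reaction energy in electronic energy between the minima at the two ends of the path at ωB97M-V/def2-TZVP//B3LYP-D3(BJ)/def2-SVP in the gas phase that comes to 8.6 kcal/mol.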